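`O=[C:1]1[CH2:9][CH:7]=[CH:3][CH2:6][O:8]1`

B: Put a pentafluorophenyl group on C7 of `O=C1CC=CCO1`: what does that do to the barrier for losing carbon dioxide, and what does the transition state look like with and without it?

A: Begin with the drawn structures. Both reactants are six-membered rings with one ring oxygen. The hydrogen member is `O=C1CC=CCO1`, and the pentafluorophenyl member is `O=C1CC(c2c(F)c(F)c(F)c(F)c2F)=CCO1`. Nothing else differs. The hydrogen member reacts as `O=[C:1]1[CH2:9][CH:7]=[CH:3][CH2:6][O:8]1>>O=[C:1]=[O:8].[CH2:9]=[CH:7][CH:3]=[CH2:6]`. Two bonds break, C9-C1 and C6-O8. O8-C1 rises to a double bond and carbon dioxide leaves. The four carbons stay behind as the diene: C9-C7 and C3-C6 rise to double bonds, and C7-C3 drops to a single bond.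

B: Where does the new group sit relative to all that?

A: On C7, which breaks no bond itself. C7 is joined directly to C9, the carbon that parts from C1. C6 is reached from C7 through C3.

B: Then how high is each barrier?

A: Energies are given in electronic energy at ωB97M-V/def2-TZVP//B3LYP-D3(BJ)/def2-SVP in the gas phase, unless something else is named, and a barrier is counted from the reactant at its lowest located minimum. In the calculation, from the hydrogen member to the pentafluorophenyl member the barrier in electronic energy above the reactant at its lowest located minimum at ωB97M-V/def2-TZVP//B3LYP-D3(BJ)/def2-SVP in the gas phase goes up by 1.3 kcal/mol, from 45.4 kcal/mol to 46.7 kcal/mol.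

B: Now the transition states. C9 stands next to the carbon that carries the group. How far has C9-C1 come in each member, set against C6-O8?

A: The bond orders are of Wiberg's kind, in the IAO basis, at B3LYP-D3(BJ)/def2-SVP. At the transition state of the hydrogen member, C9-C1 is less advanced than C6-O8. With the group on C7 in place, at the transition state of the pentafluorophenyl member, C9-C1 is less advanced than C6-O8.

B: And member against member, bond by bond? How evenly do the two breaking bonds change?

A: The two members are about the same in the mean share of their change in bond order that the two breaking bonds have made, the share of its change in bond order that C9-C1 has made, the share of its change in bond order that C6-O8 has made and the synchronicity, all at the transition state.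

B: Where along the path does the saddle point stand?

A: Along the path, the transition state is central in both members.

B: Where does the step end, with carbon dioxide gone from each ring?

A: For the products, the reaction energy in electronic energy between the separate, relaxed molecules of the two sides at ωB97M-V/def2-TZVP//B3LYP-D3(BJ)/def2-SVP in the gas phase for the hydrogen member, 1.0 kcal/mol, and that for the pentafluorophenyl member, 1.5 kcal/mol, are about the same.

B: And the barriers at the level used for the geometries?

A: There, the barrier in electronic energy above the reactant at its lowest located minimum at B3LYP-D3(BJ)/def2-SVP in the gas phase for the hydrogen member, 40.3 kcal/mol, and that for the pentafluorophenyl member, 40.6 kcal/mol, are about the same.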